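We start from the reaction as drawn: `C[C@:8]1([CH2:7][C:3]#[N:5])N[CH2:2]1>>C[C:8]1=[CH:2]N1.[NH:5]=[C:3]=[CH2:7]`. Among the atoms of the cyanomethyl side chain and of the ring methylene group, whose charge becomes more negative by the largest amount on the way to the transition state?

On the left we have a three-membered ring of two carbons and a nitrogen, with a methyl group and a cyanomethyl group on the quaternary carbon. On the right we have an unsaturated three-membered ring and a ketenimine. In the same step N5-H2 forms, C2-H2 breaks and C8-C7 breaks. On the right-hand side, where the path ends, the product molecules lie side by side in one complex.

In e, and in the order reactant end of the path, transition state, product end, the named atoms bear these IAO charges, at B3LYP-D3(BJ)/def2-SVP: H2 0.15, 0.24, 0.26; C2 -0.18, -0.22, -0.09; C8 0.13, 0.18, 0.13; C7 -0.28, -0.43, -0.51; C3 0.14, 0.22, 0.21; N5 -0.23, -0.34, -0.38.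

C7 is the methylene carbon of the side chain, bonded to the quaternary ring carbon on one side and to the cyano carbon on the other, and on the way to the transition state C7 has become more negative by 0.15 e: the largest such shift among the named atoms. Of the whole shift in charge on the named atoms the larger part lies before the transition state.

Again reactant end, transition state, product end of the path: the Wiberg orders (IAO basis, at B3LYP-D3(BJ)/def2-SVP) of the bonds that change: N5-H2 0.00, 0.63, 0.74; C2-H2 0.94, 0.24, 0.00; C8-C7 0.96, 0.16, 0.00; C8-C2 0.97, 1.56, 1.94; C7-C3 1.06, 1.66, 1.75; C3-N5 2.89, 2.23, 2.17.

C2-H2 is a bond of the ring methylene group, the one whose hydrogen the nitrile nitrogen receives, and C2-H2 makes up 73% of the stretching of the three forming and breaking bonds in the transition state's imaginary mode (610i cm-1): the largest share. The Wiberg orders of an atom's own changing bonds, summed at the reactant end of the path, then at the transition state, then at the product end: C7 (C8-C7 and C7-C3): 2.02, 1.82, 1.75, with a value at the transition state that is neither its lowest nor its highest by as much as 0.10.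

For this six-atom ring of reacting atoms, from C2 through H2 to the nitrile and back by the side chain, the calculation gives a barrier in electronic energy above the minimum at the reactant end of the path at ωB97M-V/def2-TZVP//B3LYP-D3(BJ)/def2-SVP in the gas phase that comes to 98.0 kcal/mol.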